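`C[C:9](C)=[CH2:6].N[N:5](O)[CH:2]=O`

We have a ring of four reacting atoms at the saddle point, C9, C6, N5 and C2, and it belongs to this step: `C[C:9](C)=[CH2:6].N[N:5](O)[CH:2]=O>>C[C:9](C)([CH:2]=O)[CH2:6][N:5](N)O`.

Let us read the two partners off the board. C9 carries two methyl groups and is doubly bonded to C6, the methylene end. N5 carries an amino group, a hydroxyl group and C2, the carbon of a formyl group. In the product the formyl group sits on C9, and N5, still with its amino and hydroxyl groups, sits on C6. Two bonds form, C9-C2 and C6-N5. N5-C2 breaks, and C9-C6 drops to a single bond.

The drawing carries no energy, so we turn to the calculation. The saddle point and the minima on both sides were optimised at B3LYP-D3(BJ)/def2-SVP, and every other level is a single point on those geometries. How high does this saddle point stand? How far does that number differ from level to level?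

Barriers are counted from the separated molecules; unless something else is named they are given in electronic energy, in the gas phase, at B3LYP-D3(BJ)/def2-SVP. For this step the calculation reaches a barrier of 43.9 kcal/mol in electronic energy above the separated molecules at B3LYP-D3(BJ)/def2-SVP in the gas phase. Next on the board we write a barrier of 51.4 kcal/mol in electronic energy above the separated molecules at B3LYP/def2-SVP//B3LYP-D3(BJ)/def2-SVP in the gas phase. The third level brings a barrier of 48.1 kcal/mol in electronic energy above the separated molecules at ωB97M-V/def2-TZVP//B3LYP-D3(BJ)/def2-SVP in the gas phase.

Now we set these beside the level of the geometry. What does the dispersion term do at this saddle point? At B3LYP-D3(BJ)/def2-SVP, in electronic energy, the D3(BJ) dispersion term lowers the barrier, counted from the separated molecules, by 7.5 kcal/mol. And the third level on the board? Set against B3LYP-D3(BJ)/def2-SVP, ωB97M-V/def2-TZVP//B3LYP-D3(BJ)/def2-SVP raises the barrier, counted from the separated molecules, by 4.2 kcal/mol, both in electronic energy in the gas phase.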